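`CCOc1cccc[c:1]1[N+:4]#[C-:3]`

In the reactant, the ring atom C1 carries N4, N4 is triple-bonded to the terminal C3, and the ring atom next to C1 carries an ethoxy group. What exactly has to change? Drawn in full, the step is `CCOc1cccc[c:1]1[N+:4]#[C-:3]>>CCOc1cccc[c:1]1[C:3]#[N:4]`. The step drawn here, read from left to right, is a rearrangement of an isocyanide to a nitrile. The new bond is C1-C3, and C1-N4 breaks, while N4 and C3 stay joined to each other.

What could be expected from these structures alone? The forecaster pictured a bridged saddle point with C1 held by both N4 and C3. The forecaster reasoned that the cost would lie in this bridged shape and in the partial loss of C1-N4. The forecaster expected the ethoxy group to nudge the barrier down slightly, since as a donor it should stabilise partial cationic character at C1. The forecaster expected energy to be released overall because a stronger bond from the ring to carbon would replace a weaker one to nitrogen.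

Those are still only expectations, and a barrier means nothing until its terms are fixed. Which energy is meant, and counted from where? Energies are given in electronic energy at ωB97M-V/def2-TZVP//B3LYP-D3(BJ)/def2-SVP in the gas phase, unless something else is named, and a barrier is counted from the reactant at its lowest located minimum. For the climb to the saddle point, the calculation gives a barrier of 39.6 kcal/mol in electronic energy above the reactant at its lowest located minimum at ωB97M-V/def2-TZVP//B3LYP-D3(BJ)/def2-SVP in the gas phase. The blind forecast of 37.0 kcal/mol for the barrier in electronic energy above the reactant at its lowest located minimum at ωB97M-V/def2-TZVP//B3LYP-D3(BJ)/def2-SVP in the gas phase lies 2.6 kcal/mol under the calculated value. Between the two ends of the step, the computed figure is a -20.8 kcal/mol reaction energy in electronic energy between the separate, relaxed molecules of the two sides at ωB97M-V/def2-TZVP//B3LYP-D3(BJ)/def2-SVP in the gas phase. The blind forecast of -24.0 kcal/mol for the reaction energy in electronic energy between the separate, relaxed molecules of the two sides at ωB97M-V/def2-TZVP//B3LYP-D3(BJ)/def2-SVP in the gas phase lies 3.2 kcal/mol under the calculated value.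

Is the bare electronic energy the number to quote, though? Counting the zero-point energy brings a barrier of 38.0 kcal/mol in electronic energy with zero-point energy above the reactant at its lowest located minimum at ωB97M-V/def2-TZVP//B3LYP-D3(BJ)/def2-SVP in the gas phase. Enthalpy comes to a barrier of 37.8 kcal/mol in enthalpy above the reactant at its lowest located minimum at ωB97M-V/def2-TZVP//B3LYP-D3(BJ)/def2-SVP in the gas phase. The free energy of activation is the free-energy difference between the saddle point and the reactant, the quantity that transition-state theory connects to a rate constant. Which free energy, then? The harmonic treatment yields a barrier of 38.3 kcal/mol in free energy (harmonic, 1 atm) above the reactant at its lowest located minimum at ωB97M-V/def2-TZVP//B3LYP-D3(BJ)/def2-SVP in the gas phase. Changing the standard state brings a barrier of 38.3 kcal/mol in free energy (harmonic, 1 M) above the reactant at its lowest located minimum at ωB97M-V/def2-TZVP//B3LYP-D3(BJ)/def2-SVP in the gas phase. With the low modes treated after Grimme, the figure is a barrier of 38.4 kcal/mol in free energy (low modes after Grimme, 1 atm) above the reactant at its lowest located minimum at ωB97M-V/def2-TZVP//B3LYP-D3(BJ)/def2-SVP in the gas phase. The same treatment at the other standard state brings a barrier of 38.4 kcal/mol in free energy (low modes after Grimme, 1 M) above the reactant at its lowest located minimum at ωB97M-V/def2-TZVP//B3LYP-D3(BJ)/def2-SVP in the gas phase.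

One question remains: what does the same saddle point give at other levels? The barrier in electronic energy above the reactant at its lowest located minimum in the gas phase, always with the saddle point and the minima on both sides as optimised at B3LYP-D3(BJ)/def2-SVP, comes to 44.0 kcal/mol at B3LYP-D3(BJ)/def2-SVP, 43.2 kcal/mol at PBE0-D3(BJ)/def2-SVP, 44.1 kcal/mol at ωB97X-D/def2-SVP and 39.6 kcal/mol at ωB97M-V/def2-TZVP. Set against B3LYP-D3(BJ)/def2-SVP, PBE0-D3(BJ)/def2-SVP//B3LYP-D3(BJ)/def2-SVP moves the barrier, counted from the reactant at its lowest located minimum, by 0.8 kcal/mol, which counts as about the same, both in electronic energy in the gas phase. Set against B3LYP-D3(BJ)/def2-SVP, ωB97X-D/def2-SVP//B3LYP-D3(BJ)/def2-SVP moves the barrier, counted from the reactant at its lowest located minimum, by 0.1 kcal/mol, which counts as about the same, both in electronic energy in the gas phase.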